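Which bonds have to be made and broken in `[CH:6]#[N+:8][S-:7].C[C:1](C)=[CH:4]CC#N>>C[C:1]1(C)[S:7][N:8]=[CH:6][C@H:4]1CC#N`, and what sits at the reacting atoms? As drawn, from left to right, this step is a 1,3-dipolar cycloaddition of a nitrile sulfide to an alkene.

The bonds to be made are C6-C4 and S7-C1, and no atom leaves its partner. C4-C1, the double bond of the alkene, drops to a single bond. C6-N8 is drawn as a triple bond in the nitrile sulfide and as a double bond in the product. In the nitrile sulfide, C6 carries one hydrogen and N8 stands between C6 and S7, with a formal positive charge on N8 and a formal negative charge on S7; the product is drawn with no formal charges. In the alkene, C1 carries two methyl groups, and C4 carries one hydrogen and a methylene group that bears the cyano group. The product is drawn as a five-membered ring of one sulfur, one nitrogen and three carbons. C4 is drawn in the product as a stereocentre with one configuration.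

No structure was relaxed in a solvent model: each such model acts on the gas-phase geometries as they are; the level is B3LYP-D3(BJ)/def2-SVP throughout, and the kind of energy is electronic; as its zero a barrier has the separated molecules. The barrier of this step is 4.8 kcal/mol in the gas phase, 6.8 kcal/mol in a conductor-like polarizable continuum model of toluene: a change of +2.0 kcal/mol. Among the steps counted for the class, 570 in all, this change of medium moves the barrier by +1.4 kcal/mol in the median; +0.9 kcal/mol to +2.3 kcal/mol covers eight of ten steps; this step is one of the counted; it lies within that span. For a further step that belongs to this class, add 1.4 kcal/mol to its barrier in the gas phase to estimate the one in the conductor-like model of toluene; that estimate has a margin of 0.9 kcal/mol (so far does the span reach from its median); the margin tells how well the one medium's barrier can stand in for the other's, nothing on the continuum model's accuracy; more than half of the median shift is margin here (0.9 kcal/mol of 1.4 kcal/mol): the direction carries to a further step, the size much less so. For the step at hand, 4.8 kcal/mol plus 1.4 kcal/mol gives 6.2 kcal/mol; in the conductor-like model of toluene the calculation finds 6.8 kcal/mol, and that leaves 0.6 kcal/mol, inside the margin; the barrier in the gas phase, left as it is, lies 2.0 kcal/mol from the value computed in the conductor-like model of toluene.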